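The drawn structure is `[C:6](=O)(O)[C:3](=[O:1])[N:2]([CH2:5]c1ccccc1)[c:7]1ccc2c(O[C@](CO)(C)CN2C)[cH:4]1`. At one end, a methyl group sits on the ring nitrogen of a six-membered ring that also holds a ring oxygen and a ring methylene. Beside that oxygen stands a quaternary carbon bearing a methyl and a hydroxymethyl group. This ring is fused to a benzene ring, and walking around the benzene ring from the oxygen-bearing carbon leads through C4 to C7. C7 carries N2, the amide nitrogen. N2 also holds C5, the methylene of a benzyl group, and C3, the carbonyl carbon bearing O1. Beyond C3 lies C6, the carbon of a carboxylic acid. The step is a rotation around the carbon-nitrogen bond in an N-aryl amide. The turning part is the unit of C3, O1 and C6, while C5 and C7 stay on N2 as its flanking groups. OrbMol v2 (a neural network potential) gave energies and structures. Which group on N2 lies on the side of O1 at each end of the turn? How do the two groups stand at the top? How far does the turning bond stretch, and does N2 leave its plane? How does the aryl ring stand against N2? What does the passage cost in energy?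

The side of O1 is held by C5 in the starting form and by C7 in the final form. The torsion O1-C3-N2-C5 is about 0° in the starting form, 68° at the top of the barrier and about -175° in the final form. The torsion O1-C3-N2-C7 moves from about -170° in the starting form to -69° at the top of the barrier and to about 0° in the final form. At the top of the barrier both groups on N2 lean toward O1, one on each face of the carbonyl plane. C3-N2 goes from 1.35 Å in the starting form to 1.42 Å at the top of the barrier and to 1.35 Å in the final form. OrbMol v2 mimics ωB97M-V with def2-TZVPD. The sum of the three bond angles at N2 is 358° in the starting form, about 345° at the top of the barrier and 360° in the final form. C3-O1 reads 1.20 Å at the top of the barrier, against 1.21 Å in the starting form and 1.21 Å in the final form. At the top of the barrier C3-C6 stands at 1.52 Å; it is 1.53 Å in the starting form and 1.53 Å in the final form. The departure from flat about C7-N2 runs from about 75° through about 80° at the top of the barrier to about 85°. Barriers count from the first minimum, as gas-phase electronic energy. The turn carries a barrier of 21.5 kcal/mol. The barrier rests on a single initial conformer. Counted from the start, the final form is 3.1 kcal/mol higher. The profile also holds 18.4 kcal/mol for the reverse step. Just one of the two paths over the top was followed.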